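`CC(=O)[N-:1]/[N+:5](C)=[N:4]/C.FC[C:6]#[CH:8]>>CC(=O)[N:1]1[N:5](C)[N:4](C)[C:6](CF)=[CH:8]1`

`C/[N:4]=[N+:5](\C)[N-:1]C1CC1.FC[C:6]#[CH:8]>>C[N:4]1[N:5](C)[N:1](C2CC2)[CH:8]=[C:6]1CF`

As drawn, from left to right, either reaction is a 1,3-dipolar cycloaddition of an azimine to an alkyne.

The acetyl member and the cyclopropyl member use the same alkyne, a three-carbon chain. Its terminal carbon, C8, carries a hydrogen, and its inner carbon, C6, carries a fluoromethyl group. Both members also share the azimine core, a chain of three nitrogens running N4, N5, N1. N4 carries a methyl group and has a double bond to N5. N5 carries another methyl group and a formal plus charge, and N1 carries a formal minus charge.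

Two bonds form in each reaction: N4-C6 and N1-C8. No bond breaks outright. N4-N5 drops to a single bond, and C6-C8 goes from a triple bond to a double bond.

The one group that changes sits on N1. The acetyl member has an acetyl group there, attached through its carbonyl carbon, and the cyclopropyl member has a cyclopropyl ring, attached through one ring carbon. N1 gains a bond in the reaction, so the changed group stands directly on a reacting atom.

Each product is a neutral ring of five atoms: N1, N5, N4, C6 and C8. The fluoromethyl group stays on C6, and methyl groups stay on N4 and N5.

Electronic energy and the gas phase apply to every barrier here; each structure is the one optimised at B3LYP-D3(BJ)/def2-SVP, whatever the level of its energy; two barriers that lie 1.0 kcal/mol or less apart count as too close to call; the two barriers have the same kind of zero: the separated molecules.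

At B3LYP-D3(BJ)/def2-SVP one finds a barrier of 5.0 kcal/mol for the acetyl member and of 9.8 kcal/mol for the cyclopropyl member; between the two lies a gap of 4.8 kcal/mol, the acetyl member being the lower.

For the acetyl member the barrier at B3LYP-D3(BJ)/def2-TZVP is 10.0 kcal/mol, for the cyclopropyl member it is 14.1 kcal/mol; between the two lies a gap of 4.1 kcal/mol, the acetyl member being the lower.

Between B3LYP-D3(BJ)/def2-SVP and B3LYP-D3(BJ)/def2-TZVP the two barriers move by +5.0 kcal/mol (the acetyl member) and +4.3 kcal/mol (the cyclopropyl member); the gap between the two, counted as the cyclopropyl member's barrier less the acetyl member's, changes from +4.8 kcal/mol to +4.1 kcal/mol, by 0.7 kcal/mol.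

For the 532 pairs counted in this class, which 359 reactions make up, the same change of level moves a barrier by 5.1 kcal/mol in the median and a pair's gap by 0.6 kcal/mol, sizes without sign; eight of ten gaps move by 1.4 kcal/mol or less; of the 355 pairs whose gap is called at B3LYP-D3(BJ)/def2-SVP, the order at B3LYP-D3(BJ)/def2-TZVP is the same in 311, the reverse in none and too close to call in 44; this pair is one of those counted.

For a further pair of this class, the gap at B3LYP-D3(BJ)/def2-TZVP is estimated as the gap at B3LYP-D3(BJ)/def2-SVP, plus or minus 1.4 kcal/mol in eight cases of ten; against a gap's 0.6 kcal/mol, a barrier's own median move is 5.1 kcal/mol: twice as much or more; what is counted is what the change of level does to a pair's gap, not the error of either level.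

Worked on this pair: a move of 0.7 kcal/mol, within the allowance of 1.4 kcal/mol; the acetyl member has the lower barrier at B3LYP-D3(BJ)/def2-SVP and at B3LYP-D3(BJ)/def2-TZVP alike: the order holds.

How often such an estimate holds was counted on some computed cases of the class; for further cases it may hold less often.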